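The reaction `C[Se:2]c1ncco1.C1CC1[C:3](=[O:1])[O:7][OH:9]>>C[Se@:2](c1ncco1)=[O:9].C1CC1[C:3]([OH:1])=[O:7]` asks for two new bonds, Se2-O9 and H9-O1, and for the loss of two others, O9-H9 and O9-O7. On the left, Se2 bears a methyl group and a five-membered ring that holds nitrogen and oxygen, and it has no bond to oxygen. O9 stands at the end of a chain of two oxygen atoms, bonded to O7 and to H9. O7 is bonded to C3, which also bears the carbonyl oxygen O1 and a three-membered carbon ring. On the right, O9 sits on Se2 and the former H9 sits on O1. In the drawing of the acid on that side, C3-O1 drops to a single bond and O7-C3 rises to a double bond.

As drawn, from left to right, this step is an oxidation of a selenide to the selenoxide by a peracid.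

What does it cost to reach the saddle point between these two ends? And how many numbers can that one saddle point carry, each of them correct on its own terms? Unless the sentence names something else, read every energy as electronic energy at ωB97M-V/def2-TZVP on geometries from B3LYP-D3(BJ)/def2-SVP in the gas phase and every barrier as measured from the complex of the two partners. The calculation places this step at a barrier of 24.7 kcal/mol at ωB97M-V/def2-TZVP//B3LYP-D3(BJ)/def2-SVP in the gas phase, in electronic energy, above the complex of the two partners.

Which other values stand beside that one when the structures stay as they are and the energy is evaluated anew? One set of structures, the saddle point and the minima on both sides as optimised at B3LYP-D3(BJ)/def2-SVP, gives a barrier in electronic energy above the complex of the two partners in the gas phase of 16.4 kcal/mol at B3LYP-D3(BJ)/def2-SVP, 12.5 kcal/mol at B3LYP/6-31G(d), 16.3 kcal/mol at PBE0-D3(BJ)/def2-TZVP, 25.9 kcal/mol at ωB97X-D/def2-SVP and 24.7 kcal/mol at ωB97M-V/def2-TZVP.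

Each of these values can also be set against the one obtained with the method that produced the geometries, and three such pairings follow from the structures already in hand. Going from B3LYP-D3(BJ)/def2-SVP to B3LYP/6-31G(d)//B3LYP-D3(BJ)/def2-SVP, in electronic energy in the gas phase, lowers the barrier, counted from the complex of the two partners, by 3.9 kcal/mol. In the second pairing, going from B3LYP-D3(BJ)/def2-SVP to PBE0-D3(BJ)/def2-TZVP//B3LYP-D3(BJ)/def2-SVP, in electronic energy in the gas phase, moves the barrier, counted from the complex of the two partners, by 0.1 kcal/mol: the two values count as about the same. In the third pairing, going from B3LYP-D3(BJ)/def2-SVP to ωB97X-D/def2-SVP//B3LYP-D3(BJ)/def2-SVP, in electronic energy in the gas phase, raises the barrier, counted from the complex of the two partners, by 9.5 kcal/mol.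

That leaves the question of where the step leads, from the saddle point on to the selenium-oxygen product and the acid. The step has a -33.3 kcal/mol reaction energy at ωB97M-V/def2-TZVP//B3LYP-D3(BJ)/def2-SVP in the gas phase, in electronic energy, between the minima at the two ends of the path. The path shows a -30.2 kcal/mol reaction energy at B3LYP-D3(BJ)/def2-SVP in the gas phase, in electronic energy, between the minima at the two ends of the path.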